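Read the groups off the reaction as drawn: `N#Cc1ccc([C:7]2=[C:2](C#N)[C:5](=[O:10])[C:3](=[O:4])[O:1]2)cc1>>N#Cc1ccc([C:7]([C:2](C#N)=[C:5]=[O:10])=[O:1])cc1.[C-:3]#[O+:4]`. As drawn, from left to right, this step is a loss of carbon monoxide from a furan-2,3-dione to an alpha-oxoketene.

What do you see in `N#C[C:2]1=[C:7](c2ccc(C#N)cc2)[O:1][C:3](=[O:4])[C:5]1=[O:10]`? There is a five-membered ring made of O1, C3, C5, C2 and C7. C3 is a carbonyl carbon: it carries O4 and is bonded to the ring oxygen O1. Its other ring neighbour is C5, a ketone carbon carrying O10. C2 bears a cyano group. C7 bears a phenyl ring with a cyano group in its para position, and C2 and C7 share the one carbon-carbon double bond of the ring.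

Which bonds break? You have two, O1-C3 and C3-C5, and both are bonds to C3. C3 leaves with O4 as `[C-:3]#[O+:4]`, and C3-O4, a double bond on the left, is a triple bond on the right. Does any bond form between atoms that were unbonded? None does. What becomes of O1? O1-C7 rises to a double bond, and C7 is now a ketone carbon carrying the aryl ring. C2-C7 drops to a single bond. C5-C2 rises to a double bond, and C2, C5 and O10 make up the ketene unit of `N#CC(=C=O)C(=O)c1ccc(C#N)cc1`.

Nothing was optimised in a solvent model: the gas-phase geometries are kept, and the energy in such a model is computed on them as they are; as its zero a barrier has the reactant at its lowest located minimum; the barriers told here are electronic energies, all at B3LYP-D3(BJ)/def2-SVP. This step's barrier is 31.5 kcal/mol in the gas phase and 34.0 kcal/mol in a conductor-like polarizable continuum model of acetonitrile: a change of +2.5 kcal/mol. Looking at all 368 counted steps of this class, the median of the shifts is +3.1 kcal/mol, and +1.8 kcal/mol to +3.7 kcal/mol is the span of eight in ten; this step is one of the counted; it lies within that span. As for a further step of this class, the barrier in the conductor-like model of acetonitrile is estimated as the one in the gas phase plus 3.1 kcal/mol; that estimate has a margin of 1.3 kcal/mol, the farthest that the span runs from its median; the margin takes up the spread of the shift: how near a continuum model comes to a real solvent is another matter. Worked through for this step, 31.5 kcal/mol plus 3.1 kcal/mol equals 34.6 kcal/mol, beside 34.0 kcal/mol computed in the conductor-like model of acetonitrile, so that 0.6 kcal/mol lies between the two, inside the margin; the barrier in the gas phase, left as it is, lies 2.5 kcal/mol from the value computed in the conductor-like model of acetonitrile.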